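I start with what is drawn. `[N-:8]=[N+:2]=[O:6].COB(OC)/[CH:7]=[CH:3]/C>>COB(OC)[C@H:7]1[N:8]=[N:2][O:6][C@@H:3]1C`

On the left stands a chain of three atoms, N8, N2 and O6, with N2 in the middle. N2 carries the formal plus charge and N8 the formal minus charge. O6 carries no substituent at all. On the right stands a carbon-carbon double bond, C7 to C3. C7 carries the boron atom, and the boron atom carries two methoxy groups. C3 carries a methyl group. Each of these two carbons also has one hydrogen.

Now the connections. In the drawn product, N8 sits on C7, the carbon with the boron atom. O6 sits on C3, the carbon with the methyl group. I commit to that reading: each end of the chain goes to one carbon of the double bond. Two bonds form, O6-C3 and N8-C7. C3-C7 drops to a single bond. O6-N2 drops to a single bond. No hydrogen moves, and no bond to boron changes in the drawing. The methyl group is untouched too.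

The drawn product is a five-membered ring. I walk round it once: C7, N8, N2, O6, C3, and back to C7. The boron group and the methyl group stay outside the ring, on neighbouring ring carbons. C7 and C3 are both drawn as stereocentres.

The step drawn here, read from left to right, is a 1,3-dipolar cycloaddition of nitrous oxide to an alkene.

I have my list of changes. Now I fix my terms for the open questions. Energies are given in electronic energy at B3LYP-D3(BJ)/def2-SVP in the gas phase and a barrier is counted from the complex of the two partners, unless something else is named. Bond orders are Wiberg bond orders in the IAO basis and charges are IAO charges. The path has a single stage.

Where does the transition state lie? 46% of the stretch of the path in which the bonds change lies before the transition state.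

How far have the bond changes come there? Judged by how far the bond changes have come at the transition state, 41% on average (under 40% early, over 60% late), the transition state is central; the per cent of the stretch says where it lies on the way, which is another measure.

How high does the transition state stand? The calculation finds a barrier that comes to 25.6 kcal/mol in electronic energy above the complex of the two partners at B3LYP-D3(BJ)/def2-SVP in the gas phase. Beside it stands a barrier that comes to 29.5 kcal/mol in electronic energy above the complex of the two partners at ωB97M-V/def2-TZVP//B3LYP-D3(BJ)/def2-SVP in the gas phase.

Now I walk the stretch and watch the new bonds O6-C3 and N8-C7. At 51% of the stretch of the path in which the bonds change, the electronic energy at B3LYP-D3(BJ)/def2-SVP in the gas phase is 25.4 kcal/mol above the complex of the two partners, with O6-C3 at 2.00 Å (bond order 0.39), N8-C7 at 2.01 Å (0.48).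

I stay with O6-C3 and N8-C7 and move on along the stretch. At 98% of that stretch the energy is 1.6 kcal/mol, with O6-C3 at 1.54 Å (bond order 0.84), N8-C7 at 1.55 Å (0.92). The point at 98% of that stretch is not the path's end: its energy stands 3.7 kcal/mol above the minimum at the product end of the path. The step has a -2.1 kcal/mol reaction energy in electronic energy between the minima at the two ends of the path at B3LYP-D3(BJ)/def2-SVP in the gas phase.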